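`O=[c:2]1[o:6][n:5][c:3](-[c:7]2ccccc2Cc2ccccc2)[o:9]1`

C7-N5, C7-C3, N5-O6, C2-O9: these are the bonds that have to be made and broken, and you can read all four off this reaction: `O=[c:2]1[o:6][n:5][c:3](-[c:7]2ccccc2Cc2ccccc2)[o:9]1>>O=[C:2]=[O:6].c1ccc(Cc2cccc[c:7]2[N:5]=[C:3]=[O:9])cc1`. The step drawn here, read from left to right, is a loss of carbon dioxide from a dioxazolone to an isocyanate (the Lossen type).

What do you start from? One neutral molecule built on a five-membered ring of C2, O6, N5, C3 and O9. C2 bears a carbonyl oxygen outside the ring and is bonded to both ring oxygens, O6 and O9. O6 is bonded to N5, N5 is joined to C3 by a double bond, and C3 is bonded to O9. Outside the ring, C3 bears a benzene ring through C7. The neighbouring carbon of that benzene ring bears a methylene group, and the methylene carbon bears a phenyl ring, which makes the whole substituent a benzyl group. None of the six labelled atoms bears a hydrogen, and the drawing shows no formal charge. The benzyl group stands outside every bond that changes.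

What has to happen to the five-membered ring? N5-O6 breaks and C2-O9 breaks, and with two of its five bonds gone, the ring comes apart into two fragments. Which is the small fragment? C2 stays joined to O6 and to its carbonyl oxygen, and O6-C2 rises to a double bond, which gives carbon dioxide. And the other fragment, the one holding N5, C3 and O9? C7-C3 breaks and C7-N5 forms: the benzene ring now stands on nitrogen. C3-O9 rises to a double bond. The double bond from N5 to C3 is drawn on both sides of the arrow, and C3 now bears N5 and O9 alone, with O9 as the terminal atom of the new isocyanate group on C7.

In this class one molecule passes through the saddle point; level, geometries and harmonic frequencies: B3LYP-D3(BJ)/def2-SVP; an ideal gas, 298.15 K, 1 atm; barriers count from the reactant at its lowest located minimum. A Gibbs free energy of activation adds to the electronic barrier the changes in zero-point energy, thermal enthalpy and, times minus the temperature, entropy. In electronic energy 38.3 kcal/mol, in free energy 34.9 kcal/mol: this reaction's correction comes to -3.4 kcal/mol. One molecule keeps its translation and nearly all its rotation: the entropy term alone comes to -0.8 kcal/mol. 233 reactions of the class are counted: their median correction is -4.2 kcal/mol, and four of five run from -4.8 kcal/mol to -3.7 kcal/mol; here it lies over that range. Taking 4.2 kcal/mol off the electronic barrier of each of these reactions gave the one in free energy to within 0.6 kcal/mol in at least four cases in five: the margin to keep. 38.3 kcal/mol less 4.2 kcal/mol leaves 34.1 kcal/mol; computed: 34.9 kcal/mol; the gap, 0.8 kcal/mol, lies outside the margin.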